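`O=c1o[cH:5][cH:8][cH:1][cH:3]1.COB(OC)[CH:4]=[CH2:7]`

C3-C4 and C5-C7 are the bonds to be made in `O=c1o[cH:5][cH:8][cH:1][cH:3]1.COB(OC)[CH:4]=[CH2:7]>>COB(OC)[C@H:4]1[C@@H:3]2C(=O)O[C@@H:5]([CH:8]=[CH:1]2)[CH2:7]1`. The step drawn here, read from left to right, is a Diels-Alder reaction of a 2-pyrone with an alkene.

What are the two molecules on the left? One is the pyrone `O=c1cccco1`, a six-membered ring of five carbons and one oxygen, with a carbonyl group on a ring carbon bonded to that oxygen. The other is the alkene `C=CB(OC)OC`, a two-carbon unit with a boron atom on one end.

Which atoms do the new bonds join? In the pyrone they are C3 and C5, the two ends of the chain C3, C1, C8, C5. In the alkene they are C4 and C7, with C3 joined to C4 and C5 joined to C7.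

What sits on these four atoms? C3 bears the carbonyl carbon, and C5 bears the ring oxygen. C4 bears the boron with its two methoxy groups, and C7 is a methylene end.

Which bonds are gone? No atom pair bonded on the left comes apart on the right. C4-C7 drops to a single bond. C3-C1 and C8-C5 each drop to a single bond, and C1-C8 rises to a double bond.

What stands on the right? The product `COB(OC)[C@@H:4]1[CH2:7][C@@H:5]2[CH:8]=[CH:1][C@H:3]1C(=O)O2` is one molecule with two rings. Three bridges link C3 and C5: the carbonyl carbon with the ring oxygen, C1 with C8, and C4 with C7.

Throughout this class two molecules become one; geometries, harmonic frequencies and energies are all computed at B3LYP-D3(BJ)/def2-SVP in the gas phase; each reaction energy is the difference between the separate, relaxed molecules of the two sides: what the product side has, less what the reactant side has. In electronic energy the reaction energy is -25.4 kcal/mol, with zero-point energy -20.7 kcal/mol: this step's correction comes to +4.7 kcal/mol. Every vibration keeps some energy even at absolute zero, its zero-point energy; where two molecules join, part of their translation and rotation turns into new vibrations, which add to the product side's zero-point energy. Over all 22,029 computed steps in which two molecules become one, whatever their class, none larger than 28 non-hydrogen atoms, the corrections have their median at +4.5 kcal/mol; +3.4 kcal/mol to +5.6 kcal/mol holds four in five; for a similar step of a class not counted here: add 4.5 kcal/mol to its electronic reaction energy; margin 1.1 kcal/mol. That count is mostly of cycloadditions, though, and a whole class of any kind can lie outside its margin. The 317 steps counted for this class have their median correction at +4.5 kcal/mol, and four in five of the corrections lie between +4.1 kcal/mol and +4.9 kcal/mol; the step told here stands inside that range. The class's rule gives a further step's reaction energy with zero-point energy as its electronic reaction energy plus 4.5 kcal/mol, give or take 0.4 kcal/mol, as far as that range reaches from the median; a margin here is on the correction alone, not on the reaction energy's own accuracy. Here the rule by the count of molecules yields -20.9 kcal/mol and the calculation -20.7 kcal/mol: a gap of 0.2 kcal/mol, inside that rule's margin of 1.1 kcal/mol. Worked with the class's median, -25.4 kcal/mol plus 4.5 kcal/mol comes to -20.9 kcal/mol, 0.2 kcal/mol from the computed -20.7 kcal/mol, inside the class's margin of 0.4 kcal/mol; on this step neither rule is the closer.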